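`C=CC[N+:7](=[CH2:9])[O-:5].C[C:1]#[CH:6]>>C=CC[N:7]1[CH2:9][CH:6]=[C:1](C)[O:5]1`

`C=CC[N+:7](=[CH2:9])[O-:5].OC[C:1]#[CH:6]>>C=CC[N:7]1[CH2:9][CH:6]=[C:1](CO)[O:5]1`

One class holds both reactions shown: taken from left to right as drawn, either one is a 1,3-dipolar cycloaddition of a nitrone to an alkyne.

The single change between the two structures is the group on C1: a methyl group in the methyl member, a hydroxymethyl group in the hydroxymethyl member. On the left-hand side of each reaction stand two separate molecules. One is the same nitrone in both members, with an allyl group on N7, a double bond from N7 to C9, and O5 singly bonded to N7; N7 carries the formal positive charge and O5 the formal negative charge. The other is a terminal alkyne, with C6 bearing hydrogen and triple-bonded to C1. On the right-hand side stands one neutral molecule, built on a five-membered ring of N7, C9, C6, C1 and O5. Two bonds are new there: C9-C6 and O5-C1. The bond C9-N7 drops to a single bond, and C6-C1 drops from a triple to a double bond; no pair of atoms loses its bond altogether. The changed group sits directly on C1 on both sides, an atom whose bonds change: on the left-hand side on an alkyne carbon, on the right-hand side on a ring carbon bonded to O5 and C6. The hydroxyl oxygen of the hydroxymethyl group stands one carbon away from C1.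

Lower means further towards the negative; at 1.0 kcal/mol or less apart, two reaction energies are too close to call; reactants and products keep the structures optimised at B3LYP-D3(BJ)/def2-SVP, at whichever level their energy is computed; a reaction energy is, for both members, the difference between the separate, relaxed molecules of the two sides, left-hand side subtracted from right-hand side; the four reaction energies are electronic energies, computed for the gas phase. Taken at B3LYP-D3(BJ)/def2-SVP, the reaction energy is -51.6 kcal/mol in the methyl member's case and -55.1 kcal/mol in the hydroxymethyl member's; the hydroxymethyl member's reaction energy is the lower of the two, by 3.5 kcal/mol. The methyl member's reaction energy at ωB97M-V/def2-TZVP amounts to -52.6 kcal/mol, the hydroxymethyl member's to -54.2 kcal/mol: the hydroxymethyl member is lower in reaction energy by 1.6 kcal/mol. The difference, the hydroxymethyl member's reaction energy less the methyl member's, is itself a reaction energy: that of a formal exchange, the hydroxymethyl member's reaction run forwards and the methyl member's run backwards. The step from B3LYP-D3(BJ)/def2-SVP to ωB97M-V/def2-TZVP changes the reaction energy of the methyl member by -1.0 kcal/mol and that of the hydroxymethyl member by +0.9 kcal/mol: the difference goes from -3.5 kcal/mol to -1.6 kcal/mol, a change of 1.9 kcal/mol. For this class the count runs over 293 pairs, which draw on 297 reactions: 0.7 kcal/mol is the median size of a difference's change, 0.9 kcal/mol that of a reaction energy's shift; in eight pairs out of ten the change is 1.9 kcal/mol or less; 188 pairs can be ranked at B3LYP-D3(BJ)/def2-SVP, and at ωB97M-V/def2-TZVP the ranking is unchanged in 174, reversed in none and lost, as too close, in 14; that count includes this pair. For one more pair from the class, the difference at ωB97M-V/def2-TZVP can be put equal to the one at B3LYP-D3(BJ)/def2-SVP, a rule that is off by 1.9 kcal/mol or less eight times out of ten; in 174 of the 188 ranked pairs the lower member stays the same; single reaction energies are shifted more, but less than twice as much: 0.9 kcal/mol against 0.7 kcal/mol in the median; the counts compare one setting with the other and give no verdict on either level. For this pair the rule is off by 1.9 kcal/mol, a miss within the 1.9 kcal/mol that covers eight pairs in ten; the hydroxymethyl member stays the lower member, at B3LYP-D3(BJ)/def2-SVP and at ωB97M-V/def2-TZVP.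

How often such an estimate holds was counted on some computed cases of the class; for further cases it may hold less often.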